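The bonds to account for are read from the reaction as drawn: `FC(F)(F)[C:3]([CH:9]=[CH2:4])=[CH2:2].O=C[C:5](F)=[CH2:1]>>O=C[C@@:5]1(F)[CH2:2][C:3](C(F)(F)F)=[CH:9][CH2:4][CH2:1]1`.

Two bonds form, C4-C1 and C2-C5, and together they close a six-membered ring in the product. C1-C5 drops to a single bond, and so do C3-C2 and C4-C9. C9-C3 rises to a double bond. In the drawn product, C3 still carries the trifluoromethyl group, and C5 still carries fluorine and the formyl group.

The step drawn here, read from left to right, is a Diels-Alder reaction.

Where was the geometry of this step found? The saddle point and the minima on both sides were optimised at B3LYP-D3(BJ)/def2-SVP. At the saddle point, the reacting atoms form a ring of six atoms, and the transition state is exo, with the formyl group s-cis to the reacting C1-C5 double bond. Every other level is a single point on those structures.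

What does a change of level do to the barrier of this one saddle point, and how high is the barrier at each level? Both questions need a convention for the energies. Unless something else is named, an energy here is an electronic energy at B3LYP-D3(BJ)/def2-SVP in the gas phase and a barrier is counted from the separated molecules.

Take the shifts one at a time, and begin with the dispersion term of the geometry's own level. In the calculation, at B3LYP-D3(BJ)/def2-SVP, in electronic energy, the D3(BJ) dispersion term lowers the barrier, counted from the separated molecules, by 8.4 kcal/mol.

The next level is PBE0-D3(BJ)/def2-SVP. As computed, set against B3LYP-D3(BJ)/def2-SVP, PBE0-D3(BJ)/def2-SVP//B3LYP-D3(BJ)/def2-SVP lowers the barrier, counted from the separated molecules, by 1.8 kcal/mol; both barriers are in electronic energy in the gas phase.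

One level remains, ωB97X-D/def2-SVP. Here the calculation has this result: set against B3LYP-D3(BJ)/def2-SVP, ωB97X-D/def2-SVP//B3LYP-D3(BJ)/def2-SVP raises the barrier, counted from the separated molecules, by 4.4 kcal/mol; both barriers are in electronic energy in the gas phase.

How high, then, is the barrier itself at each level? The geometry's own level gives a 9.5 kcal/mol barrier at B3LYP-D3(BJ)/def2-SVP in the gas phase, in electronic energy, above the separated molecules. Taking the levels in the order of the shifts, the calculation next has a 17.9 kcal/mol barrier at B3LYP/def2-SVP//B3LYP-D3(BJ)/def2-SVP in the gas phase, in electronic energy, above the separated molecules. Then comes a 7.7 kcal/mol barrier at PBE0-D3(BJ)/def2-SVP//B3LYP-D3(BJ)/def2-SVP in the gas phase, in electronic energy, above the separated molecules, and the series closes with a 13.9 kcal/mol barrier at ωB97X-D/def2-SVP//B3LYP-D3(BJ)/def2-SVP in the gas phase, in electronic energy, above the separated molecules.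

What remains is the energy between the two ends of the step, which is a separate question from the barrier. The geometry's own level gives a -50.6 kcal/mol reaction energy at B3LYP-D3(BJ)/def2-SVP in the gas phase, in electronic energy, between the separate, relaxed molecules of the two sides, and next stands a -43.9 kcal/mol reaction energy at B3LYP/def2-SVP//B3LYP-D3(BJ)/def2-SVP in the gas phase, in electronic energy, between the separate, relaxed molecules of the two sides. The remaining two entries are a -60.6 kcal/mol reaction energy at PBE0-D3(BJ)/def2-SVP//B3LYP-D3(BJ)/def2-SVP in the gas phase, in electronic energy, between the separate, relaxed molecules of the two sides and a -58.1 kcal/mol reaction energy at ωB97X-D/def2-SVP//B3LYP-D3(BJ)/def2-SVP in the gas phase, in electronic energy, between the separate, relaxed molecules of the two sides. Outside that comparison, ωB97M-V/def2-TZVP, which benchmarks usually find more accurate, gives this step a barrier of 16.4 kcal/mol and a reaction energy of -52.4 kcal/mol on the same geometries.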